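In the nitrile sulfide `C[C:7]#[N+:6][S-:9]` a methyl group sits on C7, and C7 is triply bonded to N6, which bears the positive formal charge. N6 is also bonded to S9, the terminal atom of the chain, which bears the negative formal charge. The second molecule, `c1coc([CH:1]=[O:3])n1`, is an aldehyde: C1 carries one hydrogen, is double-bonded to O3 and is attached to a ring. That ring has five members, among them one oxygen and one nitrogen atom, and the ring carbon that holds the aldehyde group stands directly between these two. The step as drawn is `C[C:7]#[N+:6][S-:9].c1coc([CH:1]=[O:3])n1>>C[C:7]1=[N:6][S:9][O:3][C@H:1]1c1ncco1`. The step drawn here, read from left to right, is a 1,3-dipolar cycloaddition of a nitrile sulfide to a carbonyl group. This way round is computed here as a rival to the other one; whether partners of these two kinds take it in an experiment is not said here.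

Two bonds form: C7-C1 joins the nitrile carbon to the aldehyde carbon, and S9-O3 joins the sulfur of one molecule to the oxygen of the other. C7-N6 is drawn triple in the nitrile sulfide and double in the product, and C1-O3 drops to a single bond. The formal charges are gone from the product as drawn. The new ring in the product is five-membered. Read around it, the atoms run C7, N6, S9, O3, C1. C7 keeps its methyl group, C1 keeps its hydrogen and the ring with oxygen and nitrogen, and C1 is drawn as a stereocentre.

For what comes next, charges are IAO charges and bond orders are Wiberg bond orders in the IAO basis. Barriers are counted from the complex of the two partners; unless something else is named they are given in electronic energy, in the gas phase, at B3LYP-D3(BJ)/def2-SVP. The path runs in one stage. The atoms to watch on the path are C7 and C1, and S9 and O3: at 24% of the stretch of the path in which the bonds change the electronic energy at B3LYP-D3(BJ)/def2-SVP in the gas phase is 12.6 kcal/mol above the complex of the two partners, with C7-C1 at 2.35 Å (bond order 0.13), S9-O3 at 2.58 Å (0.12). Where does the transition state lie? The transition state comes at 51% of the stretch of the path in which the bonds change. How high does it stand? The calculation gives a barrier of 19.0 kcal/mol in electronic energy above the complex of the two partners at B3LYP-D3(BJ)/def2-SVP in the gas phase. Beside it stands a barrier of 20.8 kcal/mol in electronic energy above the complex of the two partners at ωB97M-V/def2-TZVP//B3LYP-D3(BJ)/def2-SVP in the gas phase. How far have the bond changes come there? Judged by how far the bond changes have come at the transition state, 42% on average (under 40% early, over 60% late), the transition state is central; the per cent of the stretch says where it lies on the way, which is another measure. Then attention returns to C7-C1 and S9-O3: at 100% of the stretch of the path in which the bonds change the electronic energy at B3LYP-D3(BJ)/def2-SVP in the gas phase is 0.9 kcal/mol below the complex of the two partners, with C7-C1 at 1.56 Å (bond order 0.92), S9-O3 at 1.88 Å (0.76). The point at 100% of that stretch is not the path's end: its energy stands 4.6 kcal/mol above the minimum at the product end of the path. The step has a reaction energy of -5.5 kcal/mol in electronic energy between the minima at the two ends of the path at B3LYP-D3(BJ)/def2-SVP in the gas phase. This step's reaction energy is better taken from ωB97M-V/def2-TZVP, which on the same geometries gives -19.1 kcal/mol.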